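`FC(F)(F)c1cccc(CC[S@H+:6][SiH2-:2])c1`

Which bonds have to be made and broken between S6, Si2 and H6 in `FC(F)(F)c1cccc(CC[S@H+:6][SiH2-:2])c1>>FC(F)(F)c1cccc(CC[S:6][SiH3:2])c1`? As drawn, from left to right, this step is a shift of a hydrogen from sulfur to silicon in the Lewis adduct of a silylene with a single thiol molecule, the second half of the insertion into the S-H bond, computed in the gas phase.

The answer is two bonds, one of each kind: Si2-H6 forms and S6-H6 breaks. H6 is the atom that passes from one partner to the other.

What does the reactant hold at these atoms? In `FC(F)(F)c1cccc(CC[SH+:6][SiH2-:2])c1`, S6 has three bonds, to H6, to Si2 and to a methylene carbon, and it carries a formal positive charge. Si2 carries a formal negative charge, and its bonds go to S6 and to two hydrogens of its own.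

What does the product hold there? In `FC(F)(F)c1cccc(CC[S:6][SiH3:2])c1`, both atoms are neutral. S6 has two bonds, to the methylene carbon and to Si2. Si2 has four bonds, to S6 and to three hydrogens, with the former H6 among them.

What lies beyond S6? A two-carbon chain leads from S6 to a benzene ring, and a trifluoromethyl group stands meta to that chain on the ring.

No structure was relaxed in a solvent model: each such model acts on the gas-phase geometries as they are; every barrier here is an electronic energy at B3LYP-D3(BJ)/def2-SVP; the zero of every barrier is the reactant at its lowest located minimum. The barrier of this step is 17.0 kcal/mol in the gas phase, 20.3 kcal/mol in a conductor-like polarizable continuum model of acetonitrile, a shift of +3.3 kcal/mol with the change of medium. Looking at all 141 counted steps of this class, the median of the shifts is +3.7 kcal/mol, and +2.8 kcal/mol to +4.6 kcal/mol is the span of eight in ten; this step is one of the counted; it lies within that span. Should a further step of the class come up, add 3.7 kcal/mol to the value in the gas phase, and the result estimates that step's barrier in the conductor-like model of acetonitrile, the margin being 0.9 kcal/mol, the farthest that the span runs from its median; such a margin leaves the continuum model's own error aside. This step's barrier by the rule is 17.0 kcal/mol plus 3.7 kcal/mol, which is 20.7 kcal/mol; in the conductor-like model of acetonitrile the calculation finds 20.3 kcal/mol, so that 0.4 kcal/mol lies between the two, inside the margin; had nothing been added, 3.3 kcal/mol would lie between the two.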